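The bonds to make and break stand on the board in `C[N+:3](=[CH2:10])[CH-:2]/[C:8](C)=[C:7](/F)[CH3:4]>>C[N:3]([CH3:10])/[CH:2]=[C:8](/C)[C:7](F)=[CH2:4]`: H4-C10 forms and H4-C4 breaks. As drawn, from left to right, this step is a [1,6] shift of hydrogen from a methyl group, cis to the dipole on the far carbon of the vinyl group, to the methylene end of a vinyl azomethine ylide, giving an N-methyl-1-aminodiene. Let us walk along the chain between the two carbons that exchange the hydrogen. C4 is a methyl carbon on C7, and C7 also carries the fluorine. C7 is double-bonded to C8, which bears a methyl group of its own. C8 is joined to C2, which holds the formal negative charge. C2 is attached to N3, the formally positive nitrogen, and N3 carries a methyl group and a double bond to C10.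

Moving one hydrogen from C4 to C10 reshuffles everything in between. Reading the drawn product, we see that C4-C7 rises to a double bond, C8-C2 rises to a double bond, C7-C8 drops to a single bond and N3-C10 drops to a single bond. The formal charges on N3 and C2 are gone as well.

So what do we want to know? What does the hydrogen's passage look like at the saddle point, how far has each bond come there, in how many stages do the bonds change, how high is the climb, and where does the step end?

Take the geometry. The breaking bond starts with H4-C4 measuring 1.12 Å at the reactant end of the path. The optimised saddle point has H4-C10 at 1.52 Å and H4-C4 at 1.28 Å at the transition state, with a single imaginary frequency of 927i cm-1.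

How far has each bond come? By bond order is meant the Wiberg bond order in the IAO basis, by charge the IAO charge, at B3LYP-D3(BJ)/def2-SVP. The calculation finds an H4-C10 bond order of 0.35 at the transition state and an H4-C4 bond order of 0.58. H4-C10 has made 34% of its change in bond order, and H4-C4 has made 35% of its change in bond order. At the transition state, H4-C4 and H4-C10 are about equally far along. Around C7 we read a C4-C7 bond order of 1.25 at the transition state and a C7-C8 bond order of 1.43. On the nitrogen side we read a C8-C2 bond order of 1.34 and an N3-C10 bond order of 1.21.

What charge does H4 carry on its way between the two carbons? In the calculation we have H4 with a charge of 0.14 e at the reactant end of the path and H4 with a charge of 0.14 e at the transition state.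

Where does this saddle point lie between the two ends? The transition state is early. Along the path the bonds change in one stage.

How high is the climb? Unless something else is named, an energy here is a free energy (harmonic, 1 atm) at ωB97M-V/def2-TZVP on geometries from B3LYP-D3(BJ)/def2-SVP in the gas phase and a barrier is counted from the minimum at the reactant end of the path. The calculation puts the step at a 6.2 kcal/mol barrier in free energy (harmonic, 1 atm) above the minimum at the reactant end of the path at ωB97M-V/def2-TZVP//B3LYP-D3(BJ)/def2-SVP in the gas phase.

And where does the step end? Computed, it closes with a reaction energy of -24.8 kcal/mol in free energy (harmonic, 1 atm) between the minima at the two ends of the path at ωB97M-V/def2-TZVP//B3LYP-D3(BJ)/def2-SVP in the gas phase.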